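Start with what is drawn: `C[C:1](=[O:9])[CH:10]=[C:5]=[O:7].FC(F)(F)[C:6]#[CH:4]>>C[c:1]1[o:9][cH:4][c:6](C(F)(F)F)[c:5](=[O:7])[cH:10]1`. In `C[C:1](=[O:9])[CH:10]=[C:5]=[O:7]` you see a methyl group on C1, which also bears O9, while O7 sits on C5. The alkyne `FC(F)(F)[C:6]#[CH:4]` has a plain hydrogen on C4 and the trifluoromethyl group on C6. In the other member, `Brc1ccc([C:6]#[CH:4])cc1`, the 4-bromophenyl group stands in that same place. What has been changed, then? One group, and it sits directly on C6, an atom that gains a bond. Two bonds form in this ring closure: C5-C6 and O9-C4.

What would you forecast from these drawings alone? The forecaster reasoned that the barrier would hang on how willingly the alkyne would give up electron density. It expected the aryl ring on C6 to enrich the triple bond and to spread positive character over the ring. The forecaster argued that the trifluoromethyl group would drain the triple bond and could delocalize nothing. The forecaster concluded that the 4-bromophenyl member would have the lower barrier, and it guessed a size for the gap too.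

Unless something else is named, an energy here is an electronic energy at ωB97M-V/def2-TZVP on geometries from B3LYP-D3(BJ)/def2-SVP in the gas phase, and a barrier is counted from the separated molecules. The blind forecast that the 4-bromophenyl member would have the lower barrier does not hold: the barrier in electronic energy above the separated molecules at ωB97M-V/def2-TZVP//B3LYP-D3(BJ)/def2-SVP in the gas phase for the trifluoromethyl member, 21.4 kcal/mol, is lower than that for the 4-bromophenyl member, 25.0 kcal/mol. On the size of the gap, the blind forecast of 5.0 kcal/mol for the gap by which the 4-bromophenyl member would lie below the other, both barriers taken in electronic energy above the separated molecules at ωB97M-V/def2-TZVP//B3LYP-D3(BJ)/def2-SVP in the gas phase, came out 8.6 kcal/mol too large. From member to member, the barrier in electronic energy above the separated molecules at ωB97M-V/def2-TZVP//B3LYP-D3(BJ)/def2-SVP in the gas phase of the 4-bromophenyl member lies 3.6 kcal/mol above that of the trifluoromethyl member.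

Now open each transition state and judge for yourself what you see. Charges are IAO charges and bond orders are Wiberg bond orders in the IAO basis, at B3LYP-D3(BJ)/def2-SVP. Which bond do you ask about? C5-C6, the new bond on the atom that carries the changed group. Its partner is O9-C4, the new bond at the other end of the alkyne. How far has each come? At the transition state of the trifluoromethyl member, C5-C6 and O9-C4 are about equally far along, and C5-C6 and O9-C4 are about equally far along at the transition state of the 4-bromophenyl member. The transition state is early in both members. Across the pair, the two members are about the same in the share of its change in bond order that O9-C4 has made, the share of its change in bond order that C5-C6 has made and the charge on O9, all at the transition state.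

What differs, then? Look at the two alkyne carbons. The charge on C6 at the transition state of the trifluoromethyl member, -0.19 e, is more negative than that at the transition state of the 4-bromophenyl member, -0.11 e. At the other carbon, the charge on C4 at the transition state of the 4-bromophenyl member, -0.05 e, is more negative than that at the transition state of the trifluoromethyl member, -0.01 e. And the atom that meets C6? The two transition states show C5 with a charge of 0.46 e at the transition state of the trifluoromethyl member and C5 with a charge of 0.44 e at the transition state of the 4-bromophenyl member.

Where does the step end? The reaction energy in electronic energy between the separate, relaxed molecules of the two sides at ωB97M-V/def2-TZVP//B3LYP-D3(BJ)/def2-SVP in the gas phase for the trifluoromethyl member, -61.8 kcal/mol, is lower than that for the 4-bromophenyl member, -55.6 kcal/mol.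

One last question: what about the method behind the geometries? The barrier in electronic energy above the separated molecules at B3LYP-D3(BJ)/def2-SVP in the gas phase for the trifluoromethyl member, 13.8 kcal/mol, is lower than that for the 4-bromophenyl member, 16.9 kcal/mol.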